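Let us start at the board with what is drawn, and take our time over it. The step is `c1ccc([C:8]#[N+:1][S-:6])cc1.C[C:7]#[C:4]c1cccnc1>>C[c:7]1[c:8](-c2ccccc2)[n:1][s:6][c:4]1-c1cccnc1`.

On the left-hand partner, C8 carries a phenyl ring and stands in a triple bond to N1. N1 carries the formal positive charge, and its other neighbour is S6, which carries the formal negative charge and has no further substituent. On the alkyne, C7 carries a methyl group and C4 carries a pyridine ring. So each alkyne carbon has exactly one group on it, and none of the four atoms that will be joined bears a hydrogen.

The step drawn here, read from left to right, is a 1,3-dipolar cycloaddition of a nitrile sulfide to an alkyne.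

The right-hand side holds a new five-membered ring. Going round it, we read C7, C8, N1, S6 and C4. The methyl group stays on C7, the phenyl ring on C8 and the pyridine ring on C4. Two bonds form: C8-C7 joins the phenyl-bearing carbon to the methyl-bearing carbon, and S6-C4 joins the sulfur to the pyridine-bearing carbon. C8-N1 and C7-C4 are each drawn triple on the left, and each stands in the ring on the right.

Now we fix our terms for the walk along the path. What follows is electronic energy at B3LYP-D3(BJ)/def2-SVP in the gas phase wherever nothing else is named, with each barrier counted from the complex of the two partners. Alongside that, by bond order is meant the Wiberg bond order in the IAO basis. Along the path the bonds change in one stage.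

Where does the transition state lie? The transition state comes at 23% of the stretch of the path in which the bonds change. Judged by how far the bond changes have come, the transition state is early.

How high does it stand? The calculation gives a barrier of 20.4 kcal/mol in electronic energy above the complex of the two partners at B3LYP-D3(BJ)/def2-SVP in the gas phase. Beside it stands a barrier of 22.5 kcal/mol in electronic energy above the complex of the two partners at ωB97M-V/def2-TZVP//B3LYP-D3(BJ)/def2-SVP in the gas phase.

Further along the path, how far apart are C8 and C7, and S6 and C4? 49% into the stretch of the path in which the bonds change, the electronic energy at B3LYP-D3(BJ)/def2-SVP in the gas phase stands at 6.7 kcal/mol above the complex of the two partners; C8-C7 is 1.86 Å long (bond order 0.72), S6-C4 is 2.51 Å long (0.55).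

We keep our eyes on the same pairs of atoms, C8 with C7 and S6 with C4, as we walk on. 99% into that stretch the energy stands at -48.0 kcal/mol; C8-C7 is 1.47 Å long (bond order 1.17), S6-C4 is 1.87 Å long (1.07).

At 99% of that stretch the path is not yet at its end: the energy there lies 16.1 kcal/mol above the minimum at the product end of the path. For the step as a whole, we write down a reaction energy of -64.1 kcal/mol in electronic energy between the minima at the two ends of the path at B3LYP-D3(BJ)/def2-SVP in the gas phase. On the same geometries the more reliable ωB97M-V/def2-TZVP gives this step a reaction energy of -73.7 kcal/mol.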